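In `Br[C:7]#[N+:3][O-:9].CC(=O)N(C)[C:1](C)=[CH2:6]>>CC(=O)N(C)[C@:1]1(C)[O:9][N:3]=[C:7](Br)[CH2:6]1` you have two bonds to make, C7-C6 and O9-C1. C7 and O9 both sit in `[O-:9][N+:3]#[C:7]Br`, where C7 also carries the bromine; C6 and C1 sit in `[CH2:6]=[C:1](C)N(C)C(C)=O`. The drawing shows no bond that breaks outright. C6-C1 drops to a single bond, C7-N3 drops from a triple to a double bond, and a five-membered ring closes through C1, O9, N3, C7 and C6.

Now the one change. The partner you have just seen carries an acetyl(methyl)amino group on C1, joined through its nitrogen. Its counterpart, `[CH2:6]=[C:1](C)C(C)=O`, carries an acetyl group on C1, joined through the carbonyl carbon. Everything else in the pair is alike. Where does the change sit? Directly on a reacting atom: C1 is the carbon that receives the new bond from O9, and C6, the methylene end, stands next to it. What does the swap do to the barrier? And what differs at the transition state, atom by atom?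

Take the barrier now, and note the convention: energies are given in electronic energy at ωB97M-V/def2-TZVP//B3LYP-D3(BJ)/def2-SVP in the gas phase and a barrier is counted from the separated molecules, unless something else is named. In the calculation, going from the acetyl member to the acetyl(methyl)amino member raises the barrier in electronic energy above the separated molecules at ωB97M-V/def2-TZVP//B3LYP-D3(BJ)/def2-SVP in the gas phase by 2.5 kcal/mol, from 8.0 kcal/mol to 10.5 kcal/mol.

Next, look inside each transition state, where bond orders are Wiberg bond orders in the IAO basis and charges are IAO charges, at B3LYP-D3(BJ)/def2-SVP. The reacting atoms form a ring of five atoms, and the transition state is early in both members. Set the two members side by side and the two members are about the same in the share of its change in bond order that C7-C6 has made, the share of its change in bond order that O9-C1 has made and the charge on C7, all at the transition state.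

The group stands on C1. What charge does that atom carry? The charge on C1 at the transition state of the acetyl member, -0.01 e, is more negative than that at the transition state of the acetyl(methyl)amino member, 0.13 e. O9 is the other end of the bond forming at C1, and it comes from the bromine-bearing partner. What charge do you find there? The charge on O9 at the transition state of the acetyl member, -0.31 e, is more positive than that at the transition state of the acetyl(methyl)amino member, -0.37 e. Then comes C7-C6, the bond at the methylene end. On that end, the charge on C6 at the transition state of the acetyl(methyl)amino member, -0.33 e, is more negative than that at the transition state of the acetyl member, -0.27 e.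

Where does the step end, once the ring has closed? By the calculation, the reaction energy in electronic energy between the separate, relaxed molecules of the two sides at ωB97M-V/def2-TZVP//B3LYP-D3(BJ)/def2-SVP in the gas phase for the acetyl member, -58.8 kcal/mol, is higher than that for the acetyl(methyl)amino member, -61.4 kcal/mol.

Does the charge on O9 go along with the barrier here?

In this pair the lower barrier in electronic energy above the separated molecules at ωB97M-V/def2-TZVP//B3LYP-D3(BJ)/def2-SVP in the gas phase goes with the less negative charge on O9 at the transition state.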